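In the reactant `c1coc([C@H:1]([CH2:3][CH:7]=[CH2:9])[CH:8]=[CH2:2])c1`, the saturated carbon C1 carries three carbon groups: a furan ring attached at the ring carbon next to oxygen, a vinyl group made of C8 and C2, and an allyl arm made of the methylene C3 and the terminal alkene of C7 and C9. The two alkene ends, C2 and C9, are unsubstituted methylene carbons. In the product `c1coc(/[CH:1]=[CH:8]\[CH2:2][CH2:9][CH:7]=[CH2:3])c1`, C9-C2 is a new bond and C3-C1 is lost. C1-C8 rises to a double bond and C7-C3 rises to a double bond, while C8-C2 drops to a single bond and C9-C7 drops to a single bond. The alkene at C1 and C8 now stands directly on the furan ring, in the cis arrangement, and the other alkene is again terminal. At the transition state the reacting atoms form a ring of six atoms in the boat shape.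

The forecaster reasoned that the new alkene next to the furan ring would gain conjugation and an extra substituent. It thought that both effects should favour the product, and it expected the cis arrangement to take back a part of that gain. For the barrier, the forecaster assumed that a boat shape would cost more than a chair. It reasoned that the furyl group on C1 should stabilise the breaking bond and offset some of this cost.

Any energy needs its convention stated beforehand: what follows is electronic energy at ωB97M-V/def2-TZVP on geometries from B3LYP-D3(BJ)/def2-SVP in the gas phase wherever nothing else is named, with each barrier counted from the reactant at its lowest located minimum. For the height of the saddle point, the calculation finds a barrier of 45.0 kcal/mol in electronic energy above the reactant at its lowest located minimum at ωB97M-V/def2-TZVP//B3LYP-D3(BJ)/def2-SVP in the gas phase. The blind forecast of 38.0 kcal/mol for the barrier in electronic energy above the reactant at its lowest located minimum at ωB97M-V/def2-TZVP//B3LYP-D3(BJ)/def2-SVP in the gas phase was 7.0 kcal/mol too low. Between the two sides it gives a -2.7 kcal/mol reaction energy in electronic energy between the separate, relaxed molecules of the two sides at ωB97M-V/def2-TZVP//B3LYP-D3(BJ)/def2-SVP in the gas phase. On this second quantity, the blind forecast of -7.0 kcal/mol for the reaction energy in electronic energy between the separate, relaxed molecules of the two sides at ωB97M-V/def2-TZVP//B3LYP-D3(BJ)/def2-SVP in the gas phase was 4.3 kcal/mol too low.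

The same saddle point carries other values once the level is varied: keeping the structures of the saddle point and of the minima on both sides as B3LYP-D3(BJ)/def2-SVP gave them, the barrier in electronic energy above the reactant at its lowest located minimum in the gas phase is 34.5 kcal/mol at B3LYP-D3(BJ)/def2-SVP, 34.2 kcal/mol at B3LYP-D3(BJ)/def2-TZVP, 42.0 kcal/mol at M06-2X/def2-TZVP, 38.0 kcal/mol at PBE0-D3(BJ)/def2-TZVP and 45.0 kcal/mol at ωB97M-V/def2-TZVP. Each shift can be quoted against the level of the geometry. With the basis set alone changed, set against B3LYP-D3(BJ)/def2-SVP, B3LYP-D3(BJ)/def2-TZVP//B3LYP-D3(BJ)/def2-SVP moves the barrier, counted from the reactant at its lowest located minimum, by 0.4 kcal/mol, which counts as about the same, both in electronic energy in the gas phase. With another functional, set against B3LYP-D3(BJ)/def2-SVP, PBE0-D3(BJ)/def2-TZVP//B3LYP-D3(BJ)/def2-SVP raises the barrier, counted from the reactant at its lowest located minimum, by 3.4 kcal/mol, both in electronic energy in the gas phase. Finally, set against B3LYP-D3(BJ)/def2-SVP, M06-2X/def2-TZVP//B3LYP-D3(BJ)/def2-SVP raises the barrier, counted from the reactant at its lowest located minimum, by 7.5 kcal/mol, both in electronic energy in the gas phase.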